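`N[C-:2](N)[NH+:8]=[CH2:9].C[CH2:6]C`

Two bonds have to be made in this step, C2-H6 and C6-C9, and one has to be broken, C6-H6. As a scheme the reaction is `N[C-:2](N)[NH+:8]=[CH2:9].C[CH2:6]C>>C[CH:6](C)[CH2:9][NH:8][CH:2](N)N`. On the left, C2 carries two amino groups and a formal negative charge, and it is joined to N8, which carries a formal positive charge, one hydrogen and a double bond to the methylene carbon C9. The second partner is propane, and the carbon that reacts is its central one, C6, with H6 as one of its two hydrogens. Follow the atoms across the arrow. H6 ends up on C2, and C6 ends up on C9. C9-N8 drops to a single bond, and the drawn product carries no formal charges. The two methyl groups on C6 and the two amino groups on C2 come through as drawn. The new chain runs from C6 through C9 and N8 to C2. At the transition state the reacting atoms form a ring of five atoms: C2, N8, C9, C6 and H6.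

That leaves three questions for anyone weighing this step. How high is the climb? Where along the path does the transition state lie? And do these bonds change together or one after the other?

Progress here gets read from energies, distances and bond orders. Unless something else is named, an energy here is an electronic energy at B3LYP-D3(BJ)/def2-SVP in the gas phase, and a barrier is counted from the complex of the two partners. For the bonds, the bond orders are of Wiberg's kind, in the IAO basis and the charges are IAO charges.

The bonds to watch are C2-H6, C6-C9 and C6-H6. Take their lengths and bond orders at the opening of the stretch in which they change. 1% into the stretch of the path in which the bonds change, the electronic energy at B3LYP-D3(BJ)/def2-SVP in the gas phase stands at 16.3 kcal/mol above the complex of the two partners; C2-H6 is 1.85 Å long (bond order 0.06), C6-C9 is 2.83 Å long (0.03), C6-H6 is 1.09 Å long (0.89).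

Next comes the top of the climb, the transition state. Where does it sit? The transition state comes at 27% of the stretch of the path in which the bonds change, and judged by how far the bond changes have come, the transition state is central.

How high that point stands is the number a synthetic chemist looks for next. The calculation gives a barrier of 37.6 kcal/mol in electronic energy above the complex of the two partners at B3LYP-D3(BJ)/def2-SVP in the gas phase. Beside it stands a barrier of 38.8 kcal/mol in electronic energy above the complex of the two partners at ωB97M-V/def2-TZVP//B3LYP-D3(BJ)/def2-SVP in the gas phase.

Then the matter of sequence. Two bonds are made and one is broken, and anyone drawing arrows for this step wants to know whether they make one event or a series. Along the path the bonds change in one stage. Each bond can be placed by the point at which it has gone through the middle of its change. C2-H6 reaches half of its change at 25% of the stretch of the path in which the bonds change, C6-H6 reaches half of its change at 25% of that stretch, and C6-C9 reaches half of its change at 38% of that stretch. At the transition state the two new bonds can be set side by side. C2-H6 is further along than C6-C9 at the transition state.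

What remains to look at is the other side of the top. How much is left of C6-H6 there, and how close have C6 and C9 come? 75% into the stretch of the path in which the bonds change, the electronic energy at B3LYP-D3(BJ)/def2-SVP in the gas phase stands at 15.7 kcal/mol above the complex of the two partners; C2-H6 is 1.08 Å long (bond order 0.88), C6-C9 is 2.23 Å long (0.73), C6-H6 is 1.96 Å long (0.04). At 75% of that stretch the path is not yet at its end: the energy there lies 59.7 kcal/mol above the minimum at the product end of the path. The step as a whole has a reaction energy in electronic energy between the minima at the two ends of the path at B3LYP-D3(BJ)/def2-SVP in the gas phase that comes to -44.0 kcal/mol. For steps of this kind the more reliable ωB97M-V/def2-TZVP puts the reaction energy about 11 kcal/mol lower than B3LYP-D3(BJ)/def2-SVP does, which would make it about -55 kcal/mol for this step.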